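`[N-:6]=[N+:5]=[O:4].COC[CH:8]=[C:7](C)C>>COC[C@@H:8]1[O:4][N:5]=[N:6][C:7]1(C)C`

`[N-:6]=[N+:5]=[O:4].CC(C)(C)O[CH:8]=[C:7](C)C>>CC(C)(C)O[C@@H:8]1[O:4][N:5]=[N:6][C:7]1(C)C`

Each of the two reactions drawn here, read from left to right, is a 1,3-dipolar cycloaddition of nitrous oxide to an alkene.

Nitrous oxide is the partner in both reactions: a chain of three atoms, O4, N5 and N6, drawn with a formal positive charge on the central N5 and a formal negative charge on the terminal N6. The other partner in each case is an alkene with a double bond between C7 and C8, where C7 carries two methyl groups and C8 carries one hydrogen. In both reactions two bonds form, O4-C8 and N6-C7, and no bond breaks as drawn. C8-C7 drops to a single bond, and O4-N5 drops to a single bond. The one group that is changed stands directly on C8, an atom that gains a bond. In the methoxymethyl member, C8 is attached to the methylene carbon of a methoxymethyl group. In the tert-butoxy member, C8 is attached to the oxygen atom of a tert-butoxy group. Each product is an uncharged five-membered ring of O4, N5, N6, C7 and C8, with a double bond between N5 and N6. Its C8 is a stereocentre, drawn in one configuration, and bears the hydrogen and the changed group.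

One set of geometries, from the gas phase, serves both media; electronic energy and the level B3LYP-D3(BJ)/def2-SVP apply to every barrier here; the two barriers have the same kind of zero: the separated molecules; gaps of 1.0 kcal/mol or less are left uncalled.

In the gas phase, the methoxymethyl member has a barrier of 23.5 kcal/mol and the tert-butoxy member one of 19.5 kcal/mol; the tert-butoxy member's is the lower by 4.0 kcal/mol.

In a conductor-like polarizable continuum model of toluene the calculation gives 23.8 kcal/mol for the methoxymethyl member and 19.3 kcal/mol for the tert-butoxy member; between the two lies a gap of 4.5 kcal/mol, the tert-butoxy member being the lower.

The barriers move by +0.3 kcal/mol for the methoxymethyl member and by -0.2 kcal/mol for the tert-butoxy member between the gas phase and the conductor-like model of toluene; taken as the tert-butoxy member's barrier less the methoxymethyl member's, the gap is -4.0 kcal/mol in the gas phase and -4.5 kcal/mol in the conductor-like model of toluene, a move of 0.5 kcal/mol.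

For the 214 pairs counted in this class, which 201 reactions make up, the same change of medium moves a barrier by 0.2 kcal/mol in the median and a pair's gap by 0.2 kcal/mol, sizes without sign; eight of ten gaps move by 0.5 kcal/mol or less; where the gap is called in the gas phase, in 120 pairs, the order holds in the conductor-like model of toluene in 114, turns in none and is too close to call in 6; the count takes in this pair too.

As for a further pair of this class, the estimate of the gap in the conductor-like model of toluene is the gap in the gas phase, to within 0.5 kcal/mol in eight cases of ten; a barrier by itself moves by 0.2 kcal/mol in the median, no further than a gap (0.2 kcal/mol); how true the continuum model is lies outside these numbers.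

This pair's own move of the gap, 0.5 kcal/mol, lies within the 0.5 kcal/mol that covers eight cases of ten; the tert-butoxy member has the lower barrier in the gas phase and in the conductor-like model of toluene alike: the order holds.

How often such an estimate holds was counted on some computed cases of the class; for further cases it may hold less often.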